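`[Pd+:3]([c:2]1c(=O)n(c2c(cnc(n2)Nc2ccccn2)c1)C1CCCC1)(<-[OH:6][B-:4]1([c:5]2ccc(F)cc2)OCCO1)<-[P:1](C(C)(C)C)(C)C(C)(C)C>>[Pd:3](<-[P:1](C(C)(C)C)(C(C)(C)C)C)([c:5]1ccc(F)cc1)(<-[OH:6][B:4]1OCCO1)[c:2]1c(n(C2CCCC2)c2c(c1)cnc(Nc1ccccn1)n2)=O`

Start at the pyridine ring at the far end of the drawing. An amino link joins it to a pyrimidine ring, which is fused to a pyridone ring with a cyclopentyl group on its nitrogen. C2, the ring carbon beside the carbonyl, sits on Pd3, the cationic metal. The phosphine is di-tert-butylmethylphosphine, bound through P1. Pd3 also holds O6, a hydroxyl oxygen that gives both electrons to the metal and carries B4. Boron here is anionic and carries O6, C5 of a para-fluorophenyl ring, and both oxygens of an ethylene glycol ring. At the start C5 is bound to B4 and already reaches the fourth site on Pd3. The step is a transmetalation from boron to palladium. Pd3-C5 forms and C5-B4 breaks. Coordinates and energies were taken from a neural network potential named OrbMol v2.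

The forecaster saw the oxygen link as a tether holding boron by the metal, which made the step an intramolecular shift around a tight ring of palladium, oxygen, boron and carbon. The forecaster reasoned that the ipso carbon already leaned on the metal through its pi face, opposite the phosphorus, and that much of the approach cost had been paid in the starting minimum. Anionic boron, the forecaster judged, held a long polarized bond to the aryl group, and the glycol oxygens could donate into boron as that group left. The para fluorine was taken to dull the nucleophilicity of the carbon a little, while the positive charge made the metal more electrophilic. Against this stood the strong hold of the phosphine opposite the incoming carbon, the strain of the ring, and the rotation of the aryl group from a pi contact toward a sigma bond. On balance the forecaster settled on a modest barrier and a saddle point central to slightly late, with O6 bound throughout and its bond to boron tightening.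

Now for the calculation. Gas-phase electronic energy is meant, measured from the first minimum. The step takes a climb of 14.0 kcal/mol to the saddle point. The barrier is that of a single initial conformer. The forecast of 10.0 kcal/mol for the barrier was 4.0 kcal/mol too low. The end lies at 0.5 kcal/mol against the start, which counts as level. The potential stands in for ωB97M-V in def2-TZVPD.

Turn next to the geometry. At the transition state the four atoms on Pd3 pair off, C5 across from P1 and O6 across from C2. Pd3-C5 moves from 2.37 Å before the step to 2.12 Å in the transition state and to 2.03 Å after the step. The forecast of 2.18 Å for the forming bond at the transition state lay 0.06 Å too long. C5-B4 is 1.64 Å before the step and 2.06 Å at the saddle. On the breaking bond at the transition state the forecaster named 1.90 Å, which is 0.16 Å too short. At the transition state the sum of the three oxygen-boron-oxygen angles at B4 comes to 345°; it is 328° before the step and 360° after the step. Pd3-O6 goes from 2.14 Å before the step to 2.16 Å at the transition state. Before the step Pd3-C2 is 1.97 Å, at the transition state 1.98 Å, after the step 1.98 Å. The angle Pd3-C5-B4 is 83° before the step and 76° in the transition state. The angle C2-Pd3-O6 is 166° before the step, 166° in the transition state and 170° after the step. No further arrangement of the groups round palladium was computed.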